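`C1[CH:2]=[CH:7][CH:3]=[CH:5]1.C1CC1[C:1](C1CC1)=[S:8]`

Two bonds have to be made here, C2-C1 and C5-S8, in the step `C1[CH:2]=[CH:7][CH:3]=[CH:5]1.C1CC1[C:1](C1CC1)=[S:8]>>C1CC1[C:1]1(C2CC2)[C@H:2]2C[C@H:5]([CH:3]=[CH:7]2)[S:8]1`. The step drawn here, read from left to right, is a hetero-Diels-Alder reaction of a diene with a thiocarbonyl compound. On the diene, C2-C7 drops to a single bond. C3-C5 drops to a single bond as well, and C7-C3 rises to a double bond. On the partner, C1-S8 drops to a single bond. No bond breaks outright in the drawing. C1 carries the two cyclopropyl groups, and it keeps them in the product. Reading the product off the board, we see C2 and C5 still joined through the methylene carbon of the old ring, while C1 and S8 now span them, so a five-membered ring runs through C1, C2, the methylene carbon, C5 and S8.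

The saddle point and the minima on both sides are optimised at B3LYP-D3(BJ)/def2-SVP in gas phase. Two questions now stand on the board. How high is this saddle point above the separated molecules? And how far does the barrier differ from level to level when we keep these structures? Energies are given in electronic energy at B3LYP-D3(BJ)/def2-SVP in the gas phase and a barrier is counted from the separated molecules, unless something else is named. We begin our column with a barrier of 7.6 kcal/mol at B3LYP-D3(BJ)/def2-SVP in the gas phase, in electronic energy, above the separated molecules. The other levels enter as single points on the optimised structures. Next in the column we write a barrier of 12.8 kcal/mol at M06-2X/def2-TZVP//B3LYP-D3(BJ)/def2-SVP in the gas phase, in electronic energy, above the separated molecules. Beneath it goes a barrier of 12.5 kcal/mol at ωB97M-V/def2-TZVP//B3LYP-D3(BJ)/def2-SVP in the gas phase, in electronic energy, above the separated molecules.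

Now we turn to the two ends of the step. How much energy separates the product from the reactants? The optimisation level's entry is a reaction energy of -17.9 kcal/mol at B3LYP-D3(BJ)/def2-SVP in the gas phase, in electronic energy, between the separate, relaxed molecules of the two sides. The first single point supplies a reaction energy of -18.2 kcal/mol at M06-2X/def2-TZVP//B3LYP-D3(BJ)/def2-SVP in the gas phase, in electronic energy, between the separate, relaxed molecules of the two sides. The second one supplies a reaction energy of -21.6 kcal/mol at ωB97M-V/def2-TZVP//B3LYP-D3(BJ)/def2-SVP in the gas phase, in electronic energy, between the separate, relaxed molecules of the two sides.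

We go back to the barriers and set each single point against the level of the optimisation, taking them in the same order. From B3LYP-D3(BJ)/def2-SVP to M06-2X/def2-TZVP//B3LYP-D3(BJ)/def2-SVP the barrier, counted from the separated molecules, rises by 5.2 kcal/mol; both barriers are in electronic energy in the gas phase. Next, from B3LYP-D3(BJ)/def2-SVP to ωB97M-V/def2-TZVP//B3LYP-D3(BJ)/def2-SVP the barrier, counted from the separated molecules, rises by 4.9 kcal/mol; both barriers are in electronic energy in the gas phase.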